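`C[Si](C)(C)[C:9]([CH:2]=[CH2:6])=[N+:8]=[N-:7]`

What has to be made and broken at C6-N7, C2-C9, C6-C2 and C9-N8 in `C[Si](C)(C)[C:9]([CH:2]=[CH2:6])=[N+:8]=[N-:7]>>C[Si](C)(C)[C:9]1=[CH:2][CH2:6][N:7]=[N:8]1`?

The step drawn here, read from left to right, is a 1,5-electrocyclisation of a vinyldiazo compound to a 3H-pyrazole.

C6-N7 is the one new bond, between two atoms that are unbonded in the reactant. It forms between the methylene end of the vinyl group and the terminal nitrogen of the diazo group. No bond breaks as drawn, and the remaining changes are changes of order.

What does the reactant hold? One carbon, C9, carries three groups: a trimethylsilyl group, the vinyl group through C2, and the diazo group through N8. An open chain of five heavy atoms runs from C6 through C2, C9 and N8 to N7. C6 and C2 are doubly bonded, C9 and N8 are doubly bonded, and N8 and N7 are doubly bonded. N8 bears a formal positive charge and N7 a formal negative charge.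

Which drawn orders change? C6-C2 drops to a single bond. C2-C9 rises to a double bond. C9-N8 drops to a single bond. N8-N7 is drawn double on both sides of the arrow.

What else sits at the reacting atoms? C6 bears two hydrogens and C2 bears one, on both sides of the arrow. Neither nitrogen bears a hydrogen. The silicon stays on C9 with its three methyl groups, and no bond to silicon changes.

What is new in the product? A five-membered ring of C9, C2, C6, N7 and N8 stands where the open chain stood, closed by C6-N7, and the formal charges are gone.

Counted from the reactant at its lowest located minimum; in this class one molecule passes through the saddle point; all at B3LYP-D3(BJ)/def2-SVP in the gas phase, the geometries and harmonic frequencies too. Zero-point energy is what a molecule's vibrations keep at absolute zero; a barrier takes in its change from starting point to saddle point. 29.0 kcal/mol in electronic energy, 28.0 kcal/mol with zero-point energy: a correction of -1.0 kcal/mol. 57 reactions of the class are counted: their median correction is -1.0 kcal/mol, and four of five run from -1.2 kcal/mol to -0.8 kcal/mol. Among these reactions a correction of -1.0 kcal/mol brought the electronic barrier to the one with zero-point energy, within a margin of 0.2 kcal/mol, in at least four cases in five. For this reaction the median correction gives 28.0 kcal/mol, the computed barrier 28.0 kcal/mol: a gap of 0.0 kcal/mol, inside the margin.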